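This case starts at the reactant end of the path, with the labelled reaction `C[C:1]#[N+:8][CH-:4]/[C:5](C)=[C:2](/c1c(F)c(F)c(F)c(F)c1F)[CH3:10]>>C/[CH:1]=[N:8]/[CH:4]=[C:5](/C)[C:2](c1c(F)c(F)c(F)c(F)c1F)=[CH2:10]`. The step drawn here, read from left to right, is a [1,6] shift of hydrogen from a methyl group, cis to the dipole on the far carbon of the vinyl group, to the nitrile carbon of a C-vinyl nitrile ylide, giving a 2-azatriene.

At the reactant end, C1 is the nitrile carbon and carries a methyl group. N8, the nitrile nitrogen, bears the formal positive charge, and it is joined to C4, a carbon with one hydrogen and the formal negative charge. C4 is joined to C5, which holds a further methyl group and a double bond to C2. C2 carries the pentafluorophenyl ring and the methyl carbon C10, and one of the three hydrogens on C10 is H10. Counted along the chain, C10, C2, C5, C4, N8 and C1 are six atoms in a row, with H10 at one terminus and C1 at the other.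

The drawing asks for one bond to form and one to break: H10-C1 forms and H10-C10 breaks. The drawn product also has a new pattern of double bonds: C10-C2 rises to a double bond, C5-C4 rises to a double bond, C1-N8 drops from a triple to a double bond, and C2-C5 drops to a single bond. It carries no formal charges. The drawing leaves open how high the path climbs and where along it the transition state stands.

For the profile, what follows is electronic energy at B3LYP-D3(BJ)/def2-SVP in the gas phase, with each barrier counted from the minimum at the reactant end of the path, wherever nothing else is named. For the bonds, by bond order is meant the Wiberg bond order in the IAO basis. The atoms to watch along the path are H10, C1 and C10, and the point at 25% of the stretch of the path in which the bonds change has an electronic energy at B3LYP-D3(BJ)/def2-SVP in the gas phase of 6.2 kcal/mol above the minimum at the reactant end of the path, with 1.84 Å for H10-C1 (bond order 0.10), 1.13 Å for H10-C10 (0.84).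

Where does the transition state lie? The transition state comes at 54% of the stretch of the path in which the bonds change. How high does the path stand at that point? The calculation arrives at a 10.0 kcal/mol barrier in electronic energy above the minimum at the reactant end of the path at B3LYP-D3(BJ)/def2-SVP in the gas phase, beside a 13.1 kcal/mol barrier in electronic energy above the minimum at the reactant end of the path at ωB97M-V/def2-TZVP//B3LYP-D3(BJ)/def2-SVP in the gas phase. How far have the two bonds changed there? The two forming and breaking bonds have made 42% of their change in bond order at the transition state, on average: by that measure (under 40% early, over 60% late) it is central; where it lies on the way, in per cent of the stretch, is another measure.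

Then the atoms to read are again H10, C1 and C10, and the point at 95% of the stretch of the path in which the bonds change has an electronic energy at B3LYP-D3(BJ)/def2-SVP in the gas phase of 4.0 kcal/mol below the minimum at the reactant end of the path, with 1.11 Å for H10-C1 (bond order 0.86), 1.99 Å for H10-C10 (0.05). The path goes on beyond the point at 95% of that stretch: the energy there is still 12.0 kcal/mol above the minimum at the product end of the path. For the whole step, the calculation has a -16.0 kcal/mol reaction energy in electronic energy between the minima at the two ends of the path at B3LYP-D3(BJ)/def2-SVP in the gas phase.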